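Student: Which bonds change when these two molecules trade hydrogens, and how high is the climb?

Tutor: Start with the reaction as drawn: `C[CH:6](C)[CH3:9].[H]/[N:5]=[CH:4]/N>>C[C:6](C)=[CH2:9].N[CH2:4][NH2:5]`. On the left, C6 carries H6, two methyl groups and C9, and C9 is a methyl carbon that carries H9. In the other molecule, C4 carries a hydrogen and an amino group and is double-bonded to N5, and N5 carries one hydrogen. Two bonds form, H6-C4 and H9-N5. Two bonds break, C6-H6 and C9-H9. C6-C9 rises to a double bond and C4-N5 drops to a single bond. The reacting atoms C6, H6, C4, N5, H9 and C9 form a ring of six atoms at the transition state.

From these structures the forecaster reasoned that C6-H6 should be the weaker of the two breaking bonds and that H6 should move to C4 with hydride character. It reasoned that H9 should move to N5 as a proton once negative charge had built there. The forecaster expected C6-H6 to change before H9-N5 and expected no intermediate, so the path should run in one stage. The forecaster reasoned that the barrier would come from two carbon-hydrogen bonds stretching at once with poor orbital overlap. It expected a central transition state because the exchange should be close to thermoneutral.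

Now to the calculation. Unless something else is named, an energy here is an electronic energy at B3LYP-D3(BJ)/def2-SVP in the gas phase, and a barrier is counted from the complex of the two partners. Also, bond orders are Wiberg bond orders in the IAO basis.

Start with H6 and H9: at 1% of the stretch of the path in which the bonds change the electronic energy at B3LYP-D3(BJ)/def2-SVP in the gas phase is 17.2 kcal/mol above the complex of the two partners, with H6-C4 at 1.81 Å (bond order 0.05), H9-N5 at 1.91 Å (0.06), C6-H6 at 1.09 Å (0.88), C9-H9 at 1.11 Å (0.90).

Where does the transition state lie? The transition state lies at 55% of the stretch of the path in which the bonds change. The saddle point carries a barrier of 54.8 kcal/mol in electronic energy above the complex of the two partners at B3LYP-D3(BJ)/def2-SVP in the gas phase. Right beside it stands a barrier of 61.4 kcal/mol in electronic energy above the complex of the two partners at ωB97M-V/def2-TZVP//B3LYP-D3(BJ)/def2-SVP in the gas phase. The blind forecast of 46.0 kcal/mol for the barrier in electronic energy above the complex of the two partners at B3LYP-D3(BJ)/def2-SVP in the gas phase lies 8.8 kcal/mol under the calculated value. On its place along the path, the blind forecast that the transition state would be central holds: judged by how far the bond changes have come, the transition state is central. As for the sequence, the forecast that C6-H6 would change before H9-N5 along the path stays open: the calculation does not settle it. The forecast that the path would run in one stage holds: along the path the bonds change in one stage.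

Back to H6 and H9: at 75% of the stretch of the path in which the bonds change the electronic energy at B3LYP-D3(BJ)/def2-SVP in the gas phase is 43.3 kcal/mol above the complex of the two partners, with H6-C4 at 1.14 Å (bond order 0.80), H9-N5 at 1.04 Å (0.82), C6-H6 at 1.67 Å (0.13), C9-H9 at 1.77 Å (0.10). At 75% of that stretch the path is not yet at its end: the energy there lies 25.8 kcal/mol above the minimum at the product end of the path. For the whole step the calculation gives a 17.5 kcal/mol reaction energy in electronic energy between the minima at the two ends of the path at B3LYP-D3(BJ)/def2-SVP in the gas phase. At this level the exchange is further uphill than the nearly thermoneutral one that the forecaster expected.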